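`[H]/N=C\[C:1](O)=[C:9](\[CH:6]=C)[NH2:8]`

How should I read the barrier of this step, and what can I carry from it to a further step of the same kind?

Read the drawing from the two carbons of the central double bond: C1 bears a hydroxyl group and an imine group, and C9 bears the amino nitrogen N8 and a vinyl group attached through C6: `[H]/N=C\[C:1](O)=[C:9](\[CH:6]=C)[NH2:8]>>[H]/N=C\[C:1](O)([CH:6]=C)[C-:9]=[NH2+:8]`. This step is classed by the bonds that change in it: a carbon-carbon bond forms, a carbon-carbon bond breaks, a carbon-nitrogen single bond becomes a double bond and a carbon-carbon double bond becomes a single bond; the other members are steps that start from one molecule, taken from a public data set and computed anew, that share this pattern. For the class it counts which bonds change and which of them share an atom, nothing else in the molecule; no member has more than 10 non-hydrogen atoms.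

The reactant is one open-chain molecule, an enol at C1 and an enamine at C9. The bond C9-C6 breaks and the new bond C1-C6 forms, which hands the vinyl group from C9 to its neighbour C1. At the saddle point C1, C6 and C9 form a three-membered ring, and N8 lies outside it. C1-C9 drops to a single bond, and C9-N8 rises to a double bond. In the product, C1 is a saturated carbon with the vinyl group as its new substituent. C9 has two neighbours, C1 and N8, bears no hydrogen and carries a formal negative charge, while N8, with its two hydrogens, carries a formal positive charge.

Measured from the minimum at the reactant end of the path, the two barriers share one level, B3LYP-D3(BJ)/def2-SVP, which also gave geometries and harmonic frequencies; the gas counts as ideal, 1 atm, 298.15 K; in this class one molecule passes through the saddle point. A free energy of activation holds more than the electronic barrier: the changes in zero-point energy and thermal enthalpy, and the entropy change times minus the temperature. The electronic barrier of this step, 69.9 kcal/mol, becomes 67.2 kcal/mol in free energy: the correction amounts to -2.7 kcal/mol. A lone molecule gives up neither its translation nor much of its rotation on the way up, so the entropy term stays small: -0.1 kcal/mol. 110 steps of the class are counted: their median correction is -1.6 kcal/mol, and four of five run from -2.5 kcal/mol to -0.8 kcal/mol; this step's correction lies under that range. For a further step of the class: its electronic barrier less 1.6 kcal/mol, margin 0.9 kcal/mol: enough in at least four of five counted steps. Tried on this step: 69.9 kcal/mol with 1.6 kcal/mol taken off comes to 68.3 kcal/mol; the calculation gives 67.2 kcal/mol: 1.1 kcal/mol off, outside the margin.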